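`Fc1ccc([C@@H:1]2[CH2:8][CH:2]=[N:5]2)cc1>>Fc1ccc(/[CH:1]=[N:5]/[CH:2]=[CH2:8])cc1`

`F[C@H:1]1[CH2:8][CH:2]=[N:5]1>>F/[CH:1]=[N:5]/[CH:2]=[CH2:8]`

One class holds both reactions shown: taken from left to right as drawn, either one is a four-electron ring opening of a 1-azetine.

One change separates the two structures: the group on C1. The 4-fluorophenyl member has a benzene ring joined to C1 through one ring carbon, with fluorine at the para position of that ring; the fluoro member has a fluorine atom bonded straight to C1. The left-hand side of each reaction is a four-membered ring of three carbons and one nitrogen. That ring runs C1, C8, C2, N5 and back to C1, with its double bond between C2 and N5. The right-hand side of each reaction is an open chain running C8, C2, N5, C1, with double bonds at C8-C2 and N5-C1 and the group at the C1 end. The bond changes are the same for both members. C8-C1 breaks, and the ring is gone. C8-C2 rises to a double bond. N5-C1 rises to a double bond. C2-N5 drops to a single bond. The changed group therefore sits on an atom whose bonds change, on both sides: on the left C1 is one end of the bond that breaks, and on the right C1 carries the new double bond to N5.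

The same structures, those optimised at B3LYP-D3(BJ)/def2-SVP, are used at both levels; gas phase and electronic energy are common to the four reaction energies; lower means more negative or less positive, and a lower member is named only where the two differ by more than 1.0 kcal/mol; a reaction energy is, for both members, the difference between the reactant and the product, each at its lowest located minimum, left-hand side subtracted from right-hand side.

At M06-2X/def2-TZVP, -12.0 kcal/mol is computed as the reaction energy of the 4-fluorophenyl member, -10.1 kcal/mol as that of the fluoro member; the 4-fluorophenyl member's reaction energy is the lower of the two, by 1.9 kcal/mol.

Taken at ωB97M-V/def2-TZVP, the reaction energy is -9.6 kcal/mol in the 4-fluorophenyl member's case and -8.4 kcal/mol in the fluoro member's: the 4-fluorophenyl member is lower in reaction energy by 1.2 kcal/mol.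

The difference, the fluoro member's reaction energy less the 4-fluorophenyl member's, is itself a reaction energy: that of a formal exchange, the fluoro member's reaction run forwards and the 4-fluorophenyl member's run backwards.

The step from M06-2X/def2-TZVP to ωB97M-V/def2-TZVP changes the reaction energy of the 4-fluorophenyl member by +2.4 kcal/mol and that of the fluoro member by +1.7 kcal/mol: the difference goes from +1.9 kcal/mol to +1.2 kcal/mol, a change of 0.7 kcal/mol.

From 336 reactions of this class 399 pairs were formed and counted: by size, reaction energies shift by 2.1 kcal/mol in the median and differences change by 0.2 kcal/mol; eight in ten differences change by no more than 0.6 kcal/mol; a lower member is named at M06-2X/def2-TZVP in 296 pairs; at ωB97M-V/def2-TZVP that member stays lower in 273, gives way in none, and the call is too close in 23; this pair was itself counted.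

Looking ahead to the next pair of this class, take the difference at ωB97M-V/def2-TZVP to be its value at M06-2X/def2-TZVP: within 0.6 kcal/mol of that value eight times out of ten; in 273 of the 296 ranked pairs the lower member stays the same; one reaction energy alone shifts by 2.1 kcal/mol in the median, at least double the 0.2 kcal/mol of a difference; whether either level is right in itself, these counts do not say.

The rule, applied to this pair, misses by 0.7 kcal/mol, outside the 0.6 kcal/mol allowed; the 4-fluorophenyl member stays the lower member, at M06-2X/def2-TZVP and at ωB97M-V/def2-TZVP.

How often such an estimate holds was counted on some computed cases of the class; for further cases it may hold less often.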